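`C[C@H:8]1[O:9][CH:3]=[C:6]1Br`

The bonds that change are O9-C8, O9-C3, C6-C8 and C3-C6, all in `C[C@H:8]1[O:9][CH:3]=[C:6]1Br>>C/[CH:8]=[C:6](\Br)[CH:3]=[O:9]`. O9-C8 breaks. O9-C3 rises to a double bond, C6-C8 rises to a double bond, and C3-C6 drops to a single bond. Reading the drawing the way I read any scheme on a group meeting slide, the left side is a four-membered ring of three carbons and one oxygen. The right side has an open chain, with an aldehyde at one end and a methyl group at the other. The methyl group stays on C8, the bromine stays on C6, and the oxygen stays on C3 as the aldehyde oxygen. C8 is a stereocentre in the drawing of the reactant; in the product that centre is gone, and the new double bond carries a drawn geometry.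

The step drawn here, read from left to right, is a four-electron ring opening of a 2H-oxete.

Before I plan around a compound like this, I want one number, and one saddle point can be quoted as several. How high is the climb to it? From which starting point is it counted? What happens to it when the method changes on the same geometries?

The level is ωB97M-V/def2-TZVP//B3LYP-D3(BJ)/def2-SVP in the gas phase and the energies are given in electronic energy, unless something else is named; a barrier is counted from the reactant at its lowest located minimum. The step costs a barrier in electronic energy above the reactant at its lowest located minimum at ωB97M-V/def2-TZVP//B3LYP-D3(BJ)/def2-SVP in the gas phase that comes to 26.0 kcal/mol.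

This is one molecule going to one molecule. The reactant has its lowest minimum, the path has a minimum at its reactant end, and I keep those as two separate entries in my notebook. Measured from the path's own end, the calculation has a barrier in electronic energy above the minimum at the reactant end of the path at ωB97M-V/def2-TZVP//B3LYP-D3(BJ)/def2-SVP in the gas phase that comes to 26.0 kcal/mol.

What does the method do to the number? The barrier in electronic energy above the reactant at its lowest located minimum in the gas phase, always with the saddle point and the minima on both sides as optimised at B3LYP-D3(BJ)/def2-SVP, comes to 22.9 kcal/mol at B3LYP-D3(BJ)/def2-SVP, 26.5 kcal/mol at PBE0-D3(BJ)/def2-SVP, 25.3 kcal/mol at PBE0-D3(BJ)/def2-TZVP and 26.0 kcal/mol at ωB97M-V/def2-TZVP. Each of the other methods can be held against the one that made the geometries. Set against B3LYP-D3(BJ)/def2-SVP, PBE0-D3(BJ)/def2-SVP//B3LYP-D3(BJ)/def2-SVP raises the barrier, counted from the reactant at its lowest located minimum, by 3.6 kcal/mol, both in electronic energy in the gas phase. Likewise, set against B3LYP-D3(BJ)/def2-SVP, PBE0-D3(BJ)/def2-TZVP//B3LYP-D3(BJ)/def2-SVP raises the barrier, counted from the reactant at its lowest located minimum, by 2.4 kcal/mol, both in electronic energy in the gas phase.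

Where does the step lead? It leads to the open chain, with the ring gone and the aldehyde in place. This step has a -29.5 kcal/mol reaction energy in electronic energy between the minima at the two ends of the path at B3LYP-D3(BJ)/def2-SVP in the gas phase. It also has a -25.7 kcal/mol reaction energy in electronic energy between the minima at the two ends of the path at ωB97M-V/def2-TZVP//B3LYP-D3(BJ)/def2-SVP in the gas phase.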